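As drawn, `COC(=O)[CH:8]=[N+:1]=[N-:5].CCN(C)[C:9]#[N:4]>>CCN(C)[C:9]1=[N:4][N:5]=[N:1][C@@H:8]1C(=O)OC` brings together two molecules, each with a group on the carbon that reacts. C8 of the diazo compound carries an ester group and one hydrogen, and it is bonded to N1, which is bonded to the terminal N5. C9 of the nitrile is triply bonded to N4 and carries an amino nitrogen bearing an ethyl and a methyl group. In the product these atoms stand in a ring of five atoms, C8, N1, N5, N4 and C9, closed by two new bonds, C8-C9 and N5-N4. C8-N1, drawn double on the left, drops to a single bond on the right. C9-N4, drawn triple on the left, is drawn double on the right. C8 is now a ring carbon with its hydrogen and ester group, and C9 keeps its amino nitrogen.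

The step drawn here, read from left to right, is a 1,3-dipolar cycloaddition of a diazo compound to a nitrile.

At the saddle point the reacting atoms form a ring of five atoms, and the non-reacting carbonyl group on C8 is s-trans, with its oxygen on the side of its bond to C8 away from the double bond C8-N1. How high is the barrier of that saddle point? Is "the barrier" one number, or several, once the same structures are evaluated by different methods? And where does the step end up in energy?

A number needs its convention stated, and for this discussion the level is ωB97M-V/def2-TZVP//B3LYP-D3(BJ)/def2-SVP in the gas phase and the energies are given in electronic energy, unless something else is named; a barrier is counted from the separated molecules. This saddle point presents a barrier of 24.6 kcal/mol in electronic energy above the separated molecules at ωB97M-V/def2-TZVP//B3LYP-D3(BJ)/def2-SVP in the gas phase. That figure is one correct statement of the barrier, and others stand beside it.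

The structures can stay as they are while the method for the energy changes. What then becomes of the figure? Keeping the structures of the saddle point and of the minima on both sides as B3LYP-D3(BJ)/def2-SVP gave them, the barrier in electronic energy above the separated molecules in the gas phase is 20.4 kcal/mol at B3LYP-D3(BJ)/def2-SVP, 26.3 kcal/mol at B3LYP/6-31G(d), 25.4 kcal/mol at M06-2X/6-311+G(d,p), 27.5 kcal/mol at ωB97X-D/def2-TZVP and 24.6 kcal/mol at ωB97M-V/def2-TZVP.

Three of these values can also be read as shifts from the level that supplied the structures. On the same geometries, set against B3LYP-D3(BJ)/def2-SVP, B3LYP/6-31G(d)//B3LYP-D3(BJ)/def2-SVP raises the barrier, counted from the separated molecules, by 5.9 kcal/mol, both in electronic energy in the gas phase. Likewise, set against B3LYP-D3(BJ)/def2-SVP, M06-2X/6-311+G(d,p)//B3LYP-D3(BJ)/def2-SVP raises the barrier, counted from the separated molecules, by 5.0 kcal/mol, both in electronic energy in the gas phase. In the same way, set against B3LYP-D3(BJ)/def2-SVP, ωB97X-D/def2-TZVP//B3LYP-D3(BJ)/def2-SVP raises the barrier, counted from the separated molecules, by 7.1 kcal/mol, both in electronic energy in the gas phase.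

These numbers describe one saddle point, and which of them is right stays an open question here. Beyond the barrier, where does the step lead?

The step has a -8.6 kcal/mol reaction energy in electronic energy between the minima at the two ends of the path at B3LYP-D3(BJ)/def2-SVP in the gas phase. The calculation finds a -12.9 kcal/mol reaction energy in electronic energy between the minima at the two ends of the path at ωB97M-V/def2-TZVP//B3LYP-D3(BJ)/def2-SVP in the gas phase.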